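A: Start with the drawn reactants, `F[C:6]1=[CH:4][C@@H:1]2[CH:3]=[CH:2][C@H:5]1O2` for the fluoro member and `CC(=O)c1ccc([C:6]2=[CH:4][C@H:1]3[CH:3]=[CH:2][C@@H:5]2O3)cc1` for the 4-acetylphenyl member. Each has an oxygen bridge between C1 and C5, a double bond between C2 and C3, and a double bond between C4 and C6.

B: Where does the varied group sit?

A: On C6, a reacting atom. C4, its neighbour, carries a hydrogen.

B: And what has to happen to the skeleton?

A: C1-C4 breaks and C5-C6 breaks. The oxygen bridge stays with C1 and C5 and leaves as furan, while C4 and C6 leave as an alkyne. C6 ends in the triple bond, still carrying the group.

B: What would one expect from the structures alone?

A: The forecaster reasoned that the aryl ring should delocalize what builds up on C6 at the transition state. It expected a conjugated arylalkyne to help both that transition state and the reaction overall.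

B: And fluorine?

A: The forecaster thought that fluorine would favour the reactant through lone-pair donation into the alkene. It reasoned that the fluoroalkyne end point would be disfavoured and that the transition state would inherit part of that penalty. The forecaster expected the fluoro member to have the higher barrier and the 4-acetylphenyl member the lower one, and it guessed a size for the gap. Energies are given in electronic energy at ωB97M-V/def2-TZVP//B3LYP-D3(BJ)/def2-SVP in the gas phase, unless something else is named, and a barrier is counted from the reactant at its lowest located minimum. The blind forecast that the 4-acetylphenyl member would have the lower barrier holds: the barrier in electronic energy above the reactant at its lowest located minimum at ωB97M-V/def2-TZVP//B3LYP-D3(BJ)/def2-SVP in the gas phase for the fluoro member, 50.0 kcal/mol, is higher than that for the 4-acetylphenyl member, 42.0 kcal/mol. On the size of the gap, the blind forecast of 4.0 kcal/mol for the gap by which the 4-acetylphenyl member would lie below the other, both barriers taken in electronic energy above the reactant at its lowest located minimum at ωB97M-V/def2-TZVP//B3LYP-D3(BJ)/def2-SVP in the gas phase, came out 4.0 kcal/mol too small.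

B: What does the change of group do to the barrier, stated from one member to the other?

A: In the calculation, the barrier in electronic energy above the reactant at its lowest located minimum at ωB97M-V/def2-TZVP//B3LYP-D3(BJ)/def2-SVP in the gas phase of the 4-acetylphenyl member lies 8.0 kcal/mol below that of the fluoro member.

B: The group stands on C6. How far has C5-C6 come at each transition state?

A: The bond orders are of Wiberg's kind, in the IAO basis, at B3LYP-D3(BJ)/def2-SVP. For this bond, the share of its change in bond order that C5-C6 has made at the transition state of the fluoro member, 55%, is smaller than that at the transition state of the 4-acetylphenyl member, 73%.

B: And C1-C4, the bond at the neighbouring carbon C4?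

A: Here the share of its change in bond order that C1-C4 has made at the transition state of the fluoro member, 70%, is larger than that at the transition state of the 4-acetylphenyl member, 44%.

B: Within each member, which of its two bonds stands further on?

A: C1-C4 is further along than C5-C6 at the transition state of the fluoro member, and at the transition state of the 4-acetylphenyl member, C5-C6 is further along than C1-C4.

B: Over both breaking bonds, where do the two transition states lie?

A: The mean share of their change in bond order that the two breaking bonds have made at the transition state of the fluoro member, 63%, and that at the transition state of the 4-acetylphenyl member, 59%, are about the same. As for the position on the path, the transition state of the fluoro member is late, and the transition state of the 4-acetylphenyl member is central.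

B: How evenly do the bonds change?

A: The calculation finds that the synchronicity at the transition state of the fluoro member, 0.88, is larger than that at the transition state of the 4-acetylphenyl member, 0.75.

B: Where does the step end?

A: With furan and the alkyne apart, the reaction energy in electronic energy between the separate, relaxed molecules of the two sides at ωB97M-V/def2-TZVP//B3LYP-D3(BJ)/def2-SVP in the gas phase for the fluoro member, 26.9 kcal/mol, is higher than that for the 4-acetylphenyl member, 14.4 kcal/mol.

B: Does the share of change at C1-C4 go along with the barrier in this pair?

A: In this pair the lower barrier in electronic energy above the reactant at its lowest located minimum at ωB97M-V/def2-TZVP//B3LYP-D3(BJ)/def2-SVP in the gas phase goes with the smaller share of its change in bond order that C1-C4 has made at the transition state.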